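Start with what sits on the reacting atoms in `COC(=O)[c:6]1c(=O)o[cH:8][cH:4][cH:1]1.c1csc([CH:5]=[CH2:3])c1>>COC(=O)[C@:6]12C(=O)O[C@H:8]([CH:4]=[CH:1]1)[CH2:3][C@@H:5]2c1cccs1`. In the pyrone ring, C6 carries the methyl ester group and is also joined to the ring carbonyl carbon. At the other end of the four-carbon stretch C6, C1, C4, C8, the atom C8 carries one hydrogen and is bonded to the ring oxygen. On the other partner, C5 carries the thiophene ring and C3 is the bare methylene end of the vinyl group. Two bonds form, C6-C5 and C8-C3. C1-C4 rises to a double bond, while C6-C1, C4-C8 and C5-C3 each drop to a single bond.

As drawn, from left to right, this step is a Diels-Alder reaction of a 2-pyrone with an alkene.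

The forecaster reasoned that the pyrone was an electron-poor diene and the vinylthiophene an electron-rich alkene. It expected this match to make the transition state easier to reach than for an unactivated pair. Giving up the stabilisation of the pyrone ring should cost something, and the ester-bearing carbon turning quaternary should cost more. For the reaction energy, the forecaster reasoned that two sigma bonds replacing two pi bonds would pay strongly. Losing the ring stabilisation and building the bicyclic lactone bridge should eat into that gain, and the quaternary centre should add a further cost. The step should still run clearly downhill, with its gain held back.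

Now for the numbers. Energies are given in electronic energy at ωB97M-V/def2-TZVP//B3LYP-D3(BJ)/def2-SVP in the gas phase, unless something else is named, and a barrier is counted from the separated molecules. The calculation finds a 14.6 kcal/mol barrier in electronic energy above the separated molecules at ωB97M-V/def2-TZVP//B3LYP-D3(BJ)/def2-SVP in the gas phase. The blind forecast of 22.0 kcal/mol for the barrier in electronic energy above the separated molecules at ωB97M-V/def2-TZVP//B3LYP-D3(BJ)/def2-SVP in the gas phase came out 7.4 kcal/mol too high.

That is one way of quoting the barrier of this saddle point, and the same structure carries others. Zero-point energy is the first addition, which leaves a 15.9 kcal/mol barrier in electronic energy with zero-point energy above the separated molecules at ωB97M-V/def2-TZVP//B3LYP-D3(BJ)/def2-SVP in the gas phase. The next rung is a 15.3 kcal/mol barrier in enthalpy above the separated molecules at ωB97M-V/def2-TZVP//B3LYP-D3(BJ)/def2-SVP in the gas phase.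

The barrier that enters a rate compares the saddle point with the starting molecules at a given temperature and standard state, with thermal and entropy terms counted in. The first figure of this kind is a 30.1 kcal/mol barrier in free energy (harmonic, 1 atm) above the separated molecules at ωB97M-V/def2-TZVP//B3LYP-D3(BJ)/def2-SVP in the gas phase. Treating the low modes differently gives a 30.7 kcal/mol barrier in free energy (low modes after Grimme, 1 atm) above the separated molecules at ωB97M-V/def2-TZVP//B3LYP-D3(BJ)/def2-SVP in the gas phase. A change of standard state gives a 28.2 kcal/mol barrier in free energy (harmonic, 1 M) above the separated molecules at ωB97M-V/def2-TZVP//B3LYP-D3(BJ)/def2-SVP in the gas phase, and with both changes the figure is a 28.9 kcal/mol barrier in free energy (low modes after Grimme, 1 M) above the separated molecules at ωB97M-V/def2-TZVP//B3LYP-D3(BJ)/def2-SVP in the gas phase.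

Now keep the structures and change the method used for the energy: the barrier in electronic energy above the separated molecules in the gas phase, always with the saddle point and the minima on both sides as optimised at B3LYP-D3(BJ)/def2-SVP, comes to 7.8 kcal/mol at B3LYP-D3(BJ)/def2-SVP, 14.5 kcal/mol at M06-2X/def2-TZVP, 5.9 kcal/mol at PBE0-D3(BJ)/def2-SVP and 14.6 kcal/mol at ωB97M-V/def2-TZVP. On the one side, going from B3LYP-D3(BJ)/def2-SVP to M06-2X/def2-TZVP//B3LYP-D3(BJ)/def2-SVP, in electronic energy in the gas phase, raises the barrier, counted from the separated molecules, by 6.7 kcal/mol. On the other side, going from B3LYP-D3(BJ)/def2-SVP to PBE0-D3(BJ)/def2-SVP//B3LYP-D3(BJ)/def2-SVP, in electronic energy in the gas phase, lowers the barrier, counted from the separated molecules, by 1.9 kcal/mol.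

What remains is where the step leads. The path shows a -22.1 kcal/mol reaction energy in electronic energy between the minima at the two ends of the path at ωB97M-V/def2-TZVP//B3LYP-D3(BJ)/def2-SVP in the gas phase. It also shows a -13.3 kcal/mol reaction energy in electronic energy between the minima at the two ends of the path at B3LYP-D3(BJ)/def2-SVP in the gas phase. The separated species show a -30.6 kcal/mol reaction energy in electronic energy between the separate, relaxed molecules of the two sides at ωB97M-V/def2-TZVP//B3LYP-D3(BJ)/def2-SVP in the gas phase. The blind forecast of -22.0 kcal/mol for the reaction energy in electronic energy between the separate, relaxed molecules of the two sides at ωB97M-V/def2-TZVP//B3LYP-D3(BJ)/def2-SVP in the gas phase came out 8.6 kcal/mol too high.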